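At the reactant end two molecules lie side by side as a complex: the alkene `C[CH:9]=[CH2:3]` and the triamine `N[CH:8](N)[NH2:5]`. In the alkene, C9 carries the methyl group and is joined to the methylene end C3 by a double bond. In the triamine, C8 bears three amino groups and the hydrogen H8, and one of these nitrogens, N5, holds the hydrogen H5.

The products are `N[C:8](N)=[NH:5]` and `C[CH2:9][CH3:3]`. Reading one side against the other gives the list of changes. C9-H8 forms and C3-H5 forms, so both alkene carbons take up a hydrogen. H8-C8 breaks and H5-N5 breaks, so both hydrogens come from the same partner, from two neighbouring atoms. C8-N5 rises to a double bond, and C9-C3 drops to a single bond. The reacting atoms C9, H8, C8, N5, H5 and C3 close a ring of six atoms at the transition state.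

Several things are open. Does the transfer of two hydrogens pass through an intermediate? Where on the path does the transition state lie? How far has each of the four bonds to hydrogen come there? How high is the barrier?

The shape of the path comes up at once, and the calculation finds that the path runs in one stage.

Two conventions are needed to follow that path. For every word on how far a bond has changed, the bond orders are of Wiberg's kind, in the IAO basis. For the energies, unless something else is named, an energy here is an electronic energy at B3LYP-D3(BJ)/def2-SVP in the gas phase, and a barrier is counted from the complex of the two partners.

What is there to look at on the reactant side of the climb? The two hydrogens still sit on the triamine, and the distances of interest are those from H8 to C9 and from H5 to C3, beside the two bonds that hold the hydrogens. In the computed path, at 27% of the stretch of the path in which the bonds change the electronic energy at B3LYP-D3(BJ)/def2-SVP in the gas phase is 23.6 kcal/mol above the complex of the two partners, with C9-H8 at 1.65 Å (bond order 0.13), C3-H5 at 1.86 Å (0.07), H8-C8 at 1.12 Å (0.80), H5-N5 at 1.01 Å (0.85).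

The next place to look is the top. There each hydrogen stands between its old atom and its new one, and for each of them the two distances can be set side by side. On the position of the top, the transition state lies at 53% of the stretch of the path in which the bonds change, and judged by how far the bond changes have come, the transition state is central. The optimised saddle point belongs to this spot: at 53% of the stretch of the path in which the bonds change the electronic energy at B3LYP-D3(BJ)/def2-SVP in the gas phase is 38.4 kcal/mol above the complex of the two partners, with C9-H8 at 1.30 Å (bond order 0.53), C3-H5 at 1.56 Å (0.31), H8-C8 at 1.42 Å (0.39), H5-N5 at 1.17 Å (0.62).

Do the two hydrogens travel alike? One transfer runs from carbon to carbon, the other from nitrogen to carbon. For the two new bonds, at the transition state, C3-H5 is less advanced than C9-H8. For the two bonds given up by the triamine, at the transition state, H5-N5 is less advanced than H8-C8. Within the transfer of H5 itself, at the transition state, H5-N5 and C3-H5 are about equally far along.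

How high, then, is the climb from the complex to the six-membered ring? The path's own top corresponds to a barrier of 38.4 kcal/mol in electronic energy above the complex of the two partners at B3LYP-D3(BJ)/def2-SVP in the gas phase. On the same geometries, a second treatment of the energy yields a barrier of 48.5 kcal/mol in electronic energy above the complex of the two partners at ωB97M-V/def2-TZVP//B3LYP-D3(BJ)/def2-SVP in the gas phase.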